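`CCC[NH2+:9][BH3-:1].C[C@H](F)[CH:3]=[O:4]>>CCC[NH:9][BH2:1].C[C@H](F)[CH2:3][OH:4]`

`CCC[NH2+:9][BH3-:1].C[C@@H](Br)[CH:3]=[O:4]>>CCC[NH:9][BH2:1].C[C@@H](Br)[CH2:3][OH:4]`

One class holds both reactions shown: taken from left to right as drawn, either one is a transfer of two hydrogens from an amine borane to a carbonyl group.

The fluoro member and the bromo member share the amine borane on the left-hand side: N9 carries a propyl chain and two hydrogens, one of them H9, and is bonded to B1, which carries three hydrogens, one of them H1. N9 bears a formal positive charge and B1 a formal negative charge. The partner in each member is an aldehyde, with the double bond C3-O4 at the end of a three-carbon chain. The right-hand side of each member holds two neutral molecules: an aminoborane, in which N9 has one hydrogen and B1 has two, and a primary alcohol. The right-hand side has two bonds that the left-hand side lacks, H9-O4 and H1-C3, and two bonds are gone, H9-N9 and B1-H1. C3-O4 drops to a single bond. The one changed group is the halogen: fluorine in the fluoro member, bromine in the bromo member. On each side it sits on the carbon next to C3; two bonds separate it from C3 and three from O4.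

A reaction energy is, for both members, the difference between the separate, relaxed molecules of the two sides, left-hand side subtracted from right-hand side; neither the kind of energy nor the level changes: each number is an electronic reaction energy at B3LYP-D3(BJ)/def2-SVP; the four numbers rest on the structures optimised in the gas phase; lower means more negative or less positive, and a lower member is named only where the two differ by more than 1.0 kcal/mol.

In the gas phase the reaction energy of the fluoro member is -25.1 kcal/mol and that of the bromo member -24.0 kcal/mol; the two differ by 1.1 kcal/mol, with the fluoro member the lower.

In a conductor-like polarizable continuum model of toluene, -20.0 kcal/mol is computed as the reaction energy of the fluoro member, -18.9 kcal/mol as that of the bromo member: a difference of 1.1 kcal/mol, and the fluoro member lies lower.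

The difference, the bromo member's reaction energy less the fluoro member's, is what a formal exchange would cost or give: the bromo member's reaction forwards together with the fluoro member's backwards.

The fluoro member's reaction energy shifts by +5.1 kcal/mol between the gas phase and the conductor-like model of toluene; the bromo member's shifts by +5.1 kcal/mol: the difference stays at +1.1 kcal/mol, the same to the tenth.

For 271 pairs from 249 reactions of the class, a reaction energy shifts by 5.8 kcal/mol in the median, a difference by 0.4 kcal/mol (sizes only); eight in ten differences change by 0.7 kcal/mol at most; a lower member is named in the gas phase in 198 pairs; in the conductor-like model of toluene that member stays lower in 190, gives way in none, and the call is too close in 8; this pair was itself counted.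

If the pair is a new one of this class, the difference in the conductor-like model of toluene can be put equal to the one in the gas phase, a rule that is off by 0.7 kcal/mol or less eight times out of ten; in 190 of the 198 ranked pairs the lower member stays the same; for a single reaction energy the median shift is 5.8 kcal/mol, two times the difference's 0.4 kcal/mol or more; the accuracy of the continuum model is not what these counts test.

The rule holds exactly here: the difference is the same to the tenth at both settings; the fluoro member stays the lower member, in the gas phase and in the conductor-like model of toluene.

How often such an estimate holds was counted on some computed cases of the class; for further cases it may hold less often.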